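The question is which bonds change in the step below and what barrier it has. In the reactant `C[C:1]([CH3:9])=[CH:3][N-:5][N+:10]#[C:2]C(F)(F)F`, C1 carries two methyl groups, one of them with C9 as its carbon, and is double-bonded to C3, while C2 carries a trifluoromethyl group. N5 bears the formal negative charge and N10 the formal positive charge. The reaction as drawn is `C[C:1]([CH3:9])=[CH:3][N-:5][N+:10]#[C:2]C(F)(F)F>>C[C:1](=[CH2:9])/[CH:3]=[N:5]\[N:10]=[CH:2]\C(F)(F)F`. The step drawn here, read from left to right, is a [1,6] shift of hydrogen from a methyl group, cis to the dipole on the far carbon of the vinyl group, to the nitrile carbon of an N-vinyl nitrile imine, giving an azine. This shift is one of two rival steps of this nitrile imine, and this calculation does not show it to beat the other, ring closure to a 4H-pyrazole. The reacting hydrogen is H9, one of the three hydrogens on C9, and its new partner C2 bears no hydrogen in the reactant. H9 passes from C9 to C2: the H9-C9 bond breaks and the H9-C2 bond forms. C9-C1 rises to a double bond. C1-C3 drops to a single bond, and C3-N5 rises to a double bond. The carbon-nitrogen triple bond of the reactant is a double bond in the product `[CH2:9]=[C:1](C)/[CH:3]=[N:5]\[N:10]=[CH:2]\C(F)(F)F`. In that product C9 is a methylene end, C2 carries the former H9 beside the trifluoromethyl group, and N5 and N10 bear no formal charge. Every barrier here is an electronic energy at B3LYP-D3(BJ)/def2-SVP; a solvent model enters by single points alone, on the geometries optimised in the gas phase; barriers are heights above the reactant at its lowest located minimum. The barrier of this step is 25.6 kcal/mol in the gas phase, 25.0 kcal/mol in a conductor-like polarizable continuum model of acetonitrile, and the shift is -0.6 kcal/mol. Taking the 99 counted steps of the class together, eight of ten shifts lie from -1.1 kcal/mol to -0.3 kcal/mol, around a median of -0.7 kcal/mol; this step, itself counted, lies within that span. Where a further step of this class comes in, to get the barrier in the conductor-like model of acetonitrile, take 0.7 kcal/mol off the one in the gas phase, plus or minus 0.4 kcal/mol, the farthest that the span runs from its median; such a margin leaves the continuum model's own error aside; more than half of the median shift is margin here (0.4 kcal/mol of 0.7 kcal/mol): the direction carries to a further step, the size much less so. Taking this step as the case, 25.6 kcal/mol less 0.7 kcal/mol is 24.9 kcal/mol; computed in the conductor-like model of acetonitrile, the barrier is 25.0 kcal/mol, so that 0.1 kcal/mol lies between the two, inside the margin; with nothing taken off the gap would be 0.6 kcal/mol.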